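I start with what is drawn. The reaction of the methyl member is `CC(C)(C)[N+:8](=[CH2:5])[O-:4].C[CH:3]=[CH2:9]>>CC(C)(C)[N:8]1[CH2:5][C@H:3](C)[CH2:9][O:4]1`, and that of the methoxy member is `CC(C)(C)[N+:8](=[CH2:5])[O-:4].CO[CH:3]=[CH2:9]>>CO[C@H:3]1[CH2:5][N:8](C(C)(C)C)[O:4][CH2:9]1`. Both use the partner `[CH2:5]=[N+:8]([O-:4])C(C)(C)C`, with a tert-butyl group on N8. The alkene of the methyl member is `[CH2:9]=[CH:3]C`, and the alkene of the methoxy member is `[CH2:9]=[CH:3]OC`. The one change sits on C3. C3 is itself a reacting atom: it gets a new bond to C5. C9, the methylene end, gets a new bond to O4. So C5-C3 forms, O4-C9 forms, and a ring of five atoms closes. The changed group stands directly on an atom that gains a bond.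

What would that change do? The forecaster reasoned that the methoxy group would polarize the alkene strongly. It reasoned that this polarization would be mismatched in this orientation. The carbon made nucleophilic would meet the nucleophilic oxygen, and the depleted carbon would meet the electrophilic nitrone carbon. The forecaster expected the lone pairs on the methoxy oxygen to repel the nitrone carbon. A methyl group should be a weaker donor, and the forecaster thought the same mismatch would cost it less. The forecaster concluded that the methyl member would have the lower barrier, and it guessed a size for the gap.

Unless something else is named, an energy here is an electronic energy at ωB97M-V/def2-TZVP on geometries from B3LYP-D3(BJ)/def2-SVP in the gas phase and a barrier is counted from the separated molecules. Each member's transition state is the exo one; the endo paths are not compared here. As to the order of the two members, the blind forecast that the methyl member would have the lower barrier holds: the barrier in electronic energy above the separated molecules at ωB97M-V/def2-TZVP//B3LYP-D3(BJ)/def2-SVP in the gas phase for the methoxy member, 20.7 kcal/mol, is higher than that for the methyl member, 15.3 kcal/mol. The blind forecast of 1.5 kcal/mol for the gap by which the methyl member would lie below the other, both barriers taken in electronic energy above the separated molecules at ωB97M-V/def2-TZVP//B3LYP-D3(BJ)/def2-SVP in the gas phase, came out 3.9 kcal/mol too small. In the calculation, the barrier in electronic energy above the separated molecules at ωB97M-V/def2-TZVP//B3LYP-D3(BJ)/def2-SVP in the gas phase of the methoxy member lies 5.4 kcal/mol above that of the methyl member.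

Now I look at each transition state. The change stands on C3. The next bond to ask about is C5-C3. C5-C3 at the transition state of the methyl member, 2.11 Å, is longer than that bond at the transition state of the methoxy member, 2.07 Å. Then I go to the other end of the alkene, where O4-C9 forms. O4-C9 at the transition state of the methyl member, 2.13 Å, is longer than that bond at the transition state of the methoxy member, 2.06 Å.

Lengths are one measure, and I want a second. I fix the term for it: by bond order is meant the Wiberg bond order in the IAO basis, at B3LYP-D3(BJ)/def2-SVP. Now for progress along the two new bonds: the two members are about the same in the share of its change in bond order that C5-C3 has made and the share of its change in bond order that O4-C9 has made, all at the transition state. On the position along the path, the transition state is central in both members.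

Where does the step end? The reaction energy in electronic energy between the separate, relaxed molecules of the two sides at ωB97M-V/def2-TZVP//B3LYP-D3(BJ)/def2-SVP in the gas phase for the methyl member, -31.8 kcal/mol, is lower than that for the methoxy member, -26.9 kcal/mol. I check a second pair of barriers: the barrier in electronic energy above the separated molecules at B3LYP-D3(BJ)/def2-SVP in the gas phase for the methoxy member, 15.8 kcal/mol, is higher than that for the methyl member, 10.3 kcal/mol.

Does the O4-C9 distance at the transition state go along with the barrier here?

In this pair the lower barrier in electronic energy above the separated molecules at ωB97M-V/def2-TZVP//B3LYP-D3(BJ)/def2-SVP in the gas phase goes with the longer O4-C9 distance at the transition state.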